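The methyl member: `C[C:9](=[O:10])[CH:6]=[C:2]=[O:1].FC(F)(F)[C:8]#[CH:7]>>C[c:9]1[o:10][cH:7][c:8](C(F)(F)F)[c:2](=[O:1])[cH:6]1`

The isopropoxy member: `CC(C)O[C:9](=[O:10])[CH:6]=[C:2]=[O:1].FC(F)(F)[C:8]#[CH:7]>>CC(C)O[c:9]1[o:10][cH:7][c:8](C(F)(F)F)[c:2](=[O:1])[cH:6]1`

The two reactions drawn here belong to one class: read from left to right, each is a [4+2] cycloaddition of an alpha-oxoketene with an alkyne to a 4H-pyran-4-one.

One group differs between the two, and it sits on C9: the methyl member carries a methyl group there, the isopropoxy member an isopropoxy group bound through its own oxygen. Everything else in the drawings is shared. C9 is double-bonded to O10, which makes it a ketone carbonyl in the methyl member and an ester carbonyl in the isopropoxy member. C9 is also bonded to C6, the hydrogen-bearing end of the ketene unit C6=C2=O1. The partner in both reactions is the same terminal alkyne, with a hydrogen on C7 and a trifluoromethyl group on C8.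

Two bonds form: O10-C7 and C2-C8. Neither reaction breaks a connection between two atoms outright; the rest is a reshuffling of multiple bonds. C9-C6 rises to a double bond, O10-C9 drops to a single bond, C6-C2 drops to a single bond, and C7-C8 goes from triple to double. The varied group therefore stands on an atom that gains no new bond, directly next to O10, which does.

Each product is a six-membered ring containing one oxygen. Going round it: C9, O10, C7, C8, C2, C6. C2 carries O1 as the ring carbonyl, C8 keeps the trifluoromethyl group, and C9 keeps the methyl or isopropoxy group.

At 1.0 kcal/mol or less a gap counts as too close to call; no structure is optimised anew for either level: the geometries are those of B3LYP-D3(BJ)/def2-SVP; a barrier means, for both members, the height above the separated molecules; the barriers are told in electronic energy, in the gas phase.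

At B3LYP-D3(BJ)/def2-SVP, the methyl member has a barrier of 13.8 kcal/mol and the isopropoxy member one of 17.0 kcal/mol: the methyl member has the lower one, by 3.2 kcal/mol.

The barriers at ωB97M-V/def2-TZVP are 21.4 kcal/mol for the methyl member and 24.6 kcal/mol for the isopropoxy member: the two lie 3.2 kcal/mol apart, and the methyl member has the lower barrier.

The barriers move by +7.6 kcal/mol for the methyl member and by +7.6 kcal/mol for the isopropoxy member between B3LYP-D3(BJ)/def2-SVP and ωB97M-V/def2-TZVP; the gap, the isopropoxy member's barrier less the methyl member's, stays at +3.2 kcal/mol: no move, to the tenth.

With 299 pairs of 216 reactions of this class counted, by size, the median move is 7.6 kcal/mol for a barrier and 0.5 kcal/mol for a gap, and eight gaps of ten move by 0.9 kcal/mol or less; among the 196 pairs with a called gap at B3LYP-D3(BJ)/def2-SVP the order is the same at ωB97M-V/def2-TZVP for 168, the other way round for none and too close to call for 28; the count holds this pair too.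

As for a further pair of this class, the gap at B3LYP-D3(BJ)/def2-SVP stands for the gap at ωB97M-V/def2-TZVP, give or take 0.9 kcal/mol in eight cases of ten; the barriers themselves move at least twice as far: 7.6 kcal/mol in the median against 0.5 kcal/mol; these numbers are on the change of level alone, not on how true either level is.

Here the gap moves by 0.0 kcal/mol and so lies within the 0.9 kcal/mol that eight of ten keep; and the order stands: the lower barrier is the methyl member's at B3LYP-D3(BJ)/def2-SVP and at ωB97M-V/def2-TZVP.

How often such an estimate holds was counted on some computed cases of the class; for further cases it may hold less often.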